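Student: What happens along the path of this step, `C/[CH:1]=[CH:8]/[CH2:2][SiH2:5]c1ccoc1>>C[C@@H:1]([CH:8]=[CH2:2])[SiH2:5]c1ccoc1`, and how high is the climb?

Tutor: Let us begin at the reactant end of the path, before any bond has started to change, and read the left-hand structure atom by atom. Si5 carries two hydrogens and a five-membered ring with one oxygen, and its fourth bond goes to the methylene carbon C2. C2 is joined to C8, and C8 is joined by a double bond to C1, which carries one hydrogen and the methyl group. Now read the right-hand structure in the same way. Si5 still carries its two hydrogens and its ring, but its carbon neighbour in the chain is now C1, which keeps the methyl group and its hydrogen and has become a stereocentre. C8 and C2 make up the terminal double bond. As drawn, from left to right, this step is a 1,3-silyl shift of an allylsilane.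

Compare the two drawings and you can name the bonds to watch. On silicon, Si5-C1 forms and Si5-C2 breaks. In the carbon chain, C2-C8 rises to a double bond and C8-C1 drops to a single bond. The ring appears unchanged on both sides.

We need two conventions for the walk along the path. Here, energies are given in electronic energy at B3LYP-D3(BJ)/def2-SVP in the gas phase and a barrier is counted from the minimum at the reactant end of the path, unless something else is named. Also, the charges are IAO charges and the bond orders are of Wiberg's kind, in the IAO basis.

Watch Si5 and its distances to C2 and C1 in the computed path: once 2% of the stretch of the path in which the bonds change lies behind, the electronic energy at B3LYP-D3(BJ)/def2-SVP in the gas phase has come to 26.5 kcal/mol above the minimum at the reactant end of the path; Si5-C1 measures 2.80 Å (bond order 0.03), Si5-C2 measures 1.93 Å (0.80).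

Where does the transition state lie? The transition state lies at 51% of the stretch of the path in which the bonds change.

Is that place early, central or late? Early or late is judged here by the bond orders: on average the two forming and breaking bonds have come 51% of their way at the transition state (early under 40%, late over 60%), which makes it central; the place on the way, in per cent of the stretch, is a second measure. Along the path the bonds change in one stage.

Now to the part of your question on height: how high is the barrier? The climb comes out as a barrier of 48.1 kcal/mol at B3LYP-D3(BJ)/def2-SVP in the gas phase, in electronic energy, above the minimum at the reactant end of the path, beside a barrier of 45.7 kcal/mol at ωB97M-V/def2-TZVP//B3LYP-D3(BJ)/def2-SVP in the gas phase, in electronic energy, above the minimum at the reactant end of the path.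

Turn again to Si5 and look at its distances to C1 and C2 in the computed path: once 50% of the stretch of the path in which the bonds change lies behind, the electronic energy at B3LYP-D3(BJ)/def2-SVP in the gas phase has come to 48.1 kcal/mol above the minimum at the reactant end of the path; Si5-C1 measures 2.31 Å (bond order 0.27), Si5-C2 measures 2.32 Å (0.28).

At 50% of that stretch the path is not yet at its end: the energy there lies 45.0 kcal/mol above the minimum at the product end of the path. The calculation gives a 3.1 kcal/mol reaction energy at B3LYP-D3(BJ)/def2-SVP in the gas phase, in electronic energy, between the minima at the two ends of the path.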